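A three-atom dipole meets a double bond. The forecaster thought at once of a ring closure in a single transition state. I write the reaction out: `COc1ccc([C:3]#[N+:7][CH2-:6])cc1.C[CH:2]=[CH2:9]>>COc1ccc([C:3]2=[N:7][CH2:6][CH2:9][C@@H:2]2C)cc1`. C3-C2 forms and C6-C9 forms. The product is a five-membered cyclic imine with a methyl group on C2. I fix the names: partner A is `[CH2-:6][N+:7]#[C:3]c1ccc(OC)cc1`, which bears C3, C6 and N7, and partner B is `[CH2:9]=[CH:2]C`, which bears C2 and C9.

Now the forecast, step by step. The forecaster reasoned that the two ends of the dipole differ. It thought that C6, drawn with the negative charge, would be the nucleophilic end, but this is probably mistaken: in such a nitrile ylide that end is usually the nitrile carbon, C3. On the same probably mistaken premise, it thought that C3, between the aryl ring and the positive nitrogen, would be the electrophilic end. The forecaster assumed that the filled orbital of the dipole and the empty orbital of the alkene would interact most strongly. It expected the larger lobe of that empty orbital on C9. The forecaster concluded that C6 would pair with C9 and that C3 would be left to reach for C2. It expected the methyl group on C2 to get in the way of the C3-C2 contact. The forecaster therefore pictured C6-C9 as the short contact at the saddle point and expected C3-C2 to be the long one.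

Then the height. The forecaster judged the ylide to be a high-energy, reactive dipole and expected a strongly exergonic reaction. It reasoned that the electronic barrier would then be small and that the saddle point would lie early on the path. It thought that the methoxyphenyl group would temper the ylide somewhat. It expected the joining of two molecules into one to add an entropic cost to the free energy. The forecaster settled on its barrier by weighing these against each other.

Now I go to the calculation, geometry before energy. I take the methyl-bearing contact and find, in the optimised saddle point, C3-C2 at 2.43 Å at the transition state. On that distance, the forecast of 2.80 Å for C3-C2 came out 0.37 Å too long. I move to the other end of the dipole, where the structure has C6-C9 at 2.48 Å. The forecast of 2.22 Å for C6-C9 came out 0.26 Å too short. I set the two side by side: C6-C9 at the transition state, 2.48 Å, is longer than C3-C2, 2.43 Å.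

How far have the bonds come? I need a convention: the bond orders are of Wiberg's kind, in the IAO basis and the charges are IAO charges, at B3LYP-D3(BJ)/def2-SVP. With that in hand, C3-C2 has made 24% of its change in bond order at the transition state, and C6-C9 has made 25% of its change in bond order. As to where the saddle point sits on the path, the blind forecast that the transition state would be early holds: this is an early transition state.

Charge next. I note that partner A has given up 0.10 e of charge at the transition state.

Energy comes at the end of my list. I state the convention once: the level is ωB97M-V/def2-TZVP//B3LYP-D3(BJ)/def2-SVP in the gas phase and the energies are given in free energy (harmonic, 1 atm), unless something else is named; a barrier is counted from the separated molecules. What does it cost to bend the two partners into shape? Here the 11.0 kcal/mol of electronic energy to distort partner A, the 4.3 kcal/mol of electronic energy to distort partner B and the electronic interaction energy of -11.0 kcal/mol between them add up to the barrier of 4.3 kcal/mol in electronic energy above the separated molecules at B3LYP-D3(BJ)/def2-SVP in the gas phase. The far side of the path I pin down with a reaction energy of -56.8 kcal/mol in free energy (harmonic, 1 atm) between the separate, relaxed molecules of the two sides at ωB97M-V/def2-TZVP//B3LYP-D3(BJ)/def2-SVP in the gas phase. The climb itself comes out as a barrier of 20.4 kcal/mol in free energy (harmonic, 1 atm) above the separated molecules at ωB97M-V/def2-TZVP//B3LYP-D3(BJ)/def2-SVP in the gas phase. For this height, the blind forecast of 18.0 kcal/mol for the barrier in free energy (harmonic, 1 atm) above the separated molecules at ωB97M-V/def2-TZVP//B3LYP-D3(BJ)/def2-SVP in the gas phase came out 2.4 kcal/mol too low.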